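`C/[N:2]=[C:9](\c1ccccc1F)[N:1]=[N+:7]=[N-:6]`

A: Start at C9. It carries a phenyl ring with fluorine on the ring carbon next to the point of attachment, and it stands between two nitrogens, N2 and N1. N2 bears a methyl group and is drawn double-bonded to C9. N1 is the inner end of an azide chain that runs N1, N7, N6, with a positive formal charge on N7 and a negative one on N6. Drawn as a reaction, the step is `C/[N:2]=[C:9](\c1ccccc1F)[N:1]=[N+:7]=[N-:6]>>C[n:2]1[c:9](-c2ccccc2F)[n:1][n:7][n:6]1`.

B: What has to happen to those atoms?

A: Read along the chain N2, C9, N1, N7, N6: its two ends are N2 and N6. N2-N6 forms, and a ring of five atoms closes, four nitrogens and one carbon. The methyl group stays on N2, the fluorophenyl ring stays on C9, and the product carries no formal charges.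

A: The step drawn here, read from left to right, is an azide-tetrazole ring closure.

B: How high does the saddle point stand over the reactant, and how far does that number differ from level to level? What does the reaction energy come to at each?

A: The geometries first. The saddle point and the minima on both sides were optimised at B3LYP-D3(BJ)/def2-SVP in the gas phase; each other level is a single point on those geometries. Throughout, energies are given in electronic energy at B3LYP-D3(BJ)/def2-SVP in the gas phase, unless something else is named, and a barrier is counted from the reactant at its lowest located minimum.

B: Then begin with the level of the optimisation.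

A: The calculation gives a 13.4 kcal/mol barrier in electronic energy above the reactant at its lowest located minimum at B3LYP-D3(BJ)/def2-SVP in the gas phase.

B: Now the single points, one level at a time.

A: The row opens with a 12.3 kcal/mol barrier in electronic energy above the reactant at its lowest located minimum at B3LYP/6-31G(d)//B3LYP-D3(BJ)/def2-SVP in the gas phase. Its neighbour brings a 13.9 kcal/mol barrier in electronic energy above the reactant at its lowest located minimum at B3LYP/def2-SVP//B3LYP-D3(BJ)/def2-SVP in the gas phase. Next stands a 14.0 kcal/mol barrier in electronic energy above the reactant at its lowest located minimum at B3LYP-D3(BJ)/def2-TZVP//B3LYP-D3(BJ)/def2-SVP in the gas phase.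

B: And the two remaining levels?

A: One of them has a 14.8 kcal/mol barrier in electronic energy above the reactant at its lowest located minimum at M06-2X/6-31G(d)//B3LYP-D3(BJ)/def2-SVP in the gas phase. The row closes with a 14.0 kcal/mol barrier in electronic energy above the reactant at its lowest located minimum at ωB97M-V/def2-TZVP//B3LYP-D3(BJ)/def2-SVP in the gas phase.

B: Now the reaction energies, in the same order of levels.

A: The optimised structures come with a reaction energy in electronic energy between the separate, relaxed molecules of the two sides at B3LYP-D3(BJ)/def2-SVP in the gas phase that comes to -18.0 kcal/mol. The single points open with a reaction energy in electronic energy between the separate, relaxed molecules of the two sides at B3LYP/6-31G(d)//B3LYP-D3(BJ)/def2-SVP in the gas phase that comes to -20.8 kcal/mol. Next stands a reaction energy in electronic energy between the separate, relaxed molecules of the two sides at B3LYP/def2-SVP//B3LYP-D3(BJ)/def2-SVP in the gas phase that comes to -17.8 kcal/mol. Then comes a reaction energy in electronic energy between the separate, relaxed molecules of the two sides at B3LYP-D3(BJ)/def2-TZVP//B3LYP-D3(BJ)/def2-SVP in the gas phase that comes to -16.6 kcal/mol. The row goes on with a reaction energy in electronic energy between the separate, relaxed molecules of the two sides at M06-2X/6-31G(d)//B3LYP-D3(BJ)/def2-SVP in the gas phase that comes to -25.0 kcal/mol. It closes with a reaction energy in electronic energy between the separate, relaxed molecules of the two sides at ωB97M-V/def2-TZVP//B3LYP-D3(BJ)/def2-SVP in the gas phase that comes to -23.5 kcal/mol.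

B: And each barrier counted against the level of the optimisation, in that order?

A: In electronic energy in the gas phase, the change from B3LYP-D3(BJ)/def2-SVP to B3LYP/6-31G(d)//B3LYP-D3(BJ)/def2-SVP lowers the barrier, counted from the reactant at its lowest located minimum, by 1.1 kcal/mol.

B: What does the dispersion term do to the barrier?

A: At B3LYP-D3(BJ)/def2-SVP, in electronic energy, the D3(BJ) dispersion term moves the barrier, counted from the reactant at its lowest located minimum, by 0.5 kcal/mol, which counts as about the same.

B: The next level in the row?

A: In electronic energy in the gas phase, the change from B3LYP-D3(BJ)/def2-SVP to B3LYP-D3(BJ)/def2-TZVP//B3LYP-D3(BJ)/def2-SVP moves the barrier, counted from the reactant at its lowest located minimum, by 0.7 kcal/mol, which counts as about the same.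

B: And the two remaining levels?

A: In electronic energy in the gas phase, the change from B3LYP-D3(BJ)/def2-SVP to M06-2X/6-31G(d)//B3LYP-D3(BJ)/def2-SVP raises the barrier, counted from the reactant at its lowest located minimum, by 1.4 kcal/mol. In electronic energy in the gas phase, the change from B3LYP-D3(BJ)/def2-SVP to ωB97M-V/def2-TZVP//B3LYP-D3(BJ)/def2-SVP moves the barrier, counted from the reactant at its lowest located minimum, by 0.7 kcal/mol, which counts as about the same.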